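How far along its path does the saddle point of this step lie, and does this step go with the others of its class?

Take the drawing slowly, and begin with the groups on the labelled atoms: `C/[N:5]=[C:6](\C)[O:8][c:3]1ccc(C(=O)C(F)(F)F)cc1>>C[N:5]([C:6](C)=[O:8])[c:3]1ccc(C(=O)C(F)(F)F)cc1`. On the left stands an aryl imidate. Its carbon C6 carries a methyl group, a double bond to N5 and a single bond to O8. N5 carries a methyl group of its own. O8 links C6 to C3, and C3 is a carbon of a benzene ring. On that ring, the carbon para to C3 carries a trifluoroacetyl group, a ketone carbonyl with a trifluoromethyl group on it. The two ring carbons next to C3 each carry a hydrogen. On the right stands a tertiary amide. N5 now carries three groups: its methyl group, the ring through C3, and the acetyl carbon C6. C6 keeps its methyl group and has a double bond to O8. The trifluoroacetyl group stands para to C3 in the product as well, and nothing in that group differs between the two drawings.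

The step drawn here, read from left to right, is a Chapman rearrangement.

Now go through the step bond by bond. The ring moves from oxygen to nitrogen, and C3 is the atom where that happens. C3-N5 forms: this new bond joins the ring carbon to the nitrogen. C3-O8 breaks: the ring carbon gives up the oxygen that it held in the imidate. Those two bonds are the ones made and lost, one of each. The other two changes lie inside the unit of N5, C6 and O8, which stays joined in both drawings. O8-C6 rises to a double bond, and C6-N5 drops to a single bond. So the double bond that joined carbon to nitrogen on the left joins the same carbon to oxygen on the right. No atom enters from outside and none leaves: reactant and product are isomers. No hydrogen moves, and the methyl groups stay on the atoms that carried them on the left.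

A path was followed from the saddle point down to both ends, one at the imidate and one at the amide. So how high is that saddle point, and how far have C3-N5 and C3-O8 come when the path reaches it?

Counted from the minimum at the reactant end of the path, the energies are electronic, at B3LYP-D3(BJ)/def2-SVP in the gas phase; how far a bond has come is measured by the share made of its change in Wiberg bond order from end to end of the path. 34.4 kcal/mol up to the saddle point, -18.8 kcal/mol from end to end of the path. The saddle point in numbers: C3-N5 1.76 Å (bond order 0.56) and C3-O8 1.61 Å (bond order 0.67). The 111 steps of its class, computed alike, have a median of 46% for how far the two forming and breaking bonds have come at the saddle point, and eight of ten lie between 45% and 47%; here it is 44% on the mean: this step lies at the lower edge of that span, within a point of its end. These steps split at their median reaction energy, -18.7 kcal/mol: the more downhill half has its saddle points at a median of 46%, the other half at 46%: within a point of each other: in this class the two halves do not part; this step is of the more downhill half. Beside two other classes computed alike, from the most downhill on, each with its median reaction energy and the median of how far the bonds have come at its saddle points: a 1,3-dipolar cycloaddition of a nitrile sulfide to an alkene, 662 steps: -34.8 kcal/mol, 27%; this step's class, 111 steps: -18.7 kcal/mol, 46%; a sulfoxide syn elimination, 34 steps: +1.1 kcal/mol, 50%. In this step's class the bonds have come within one point of the class's median in eight of ten or more of the steps: so much to allow for on a next step of the class. At the more reliable ωB97M-V/def2-TZVP the median reaction energy for the 1,3-dipolar cycloaddition of a nitrile sulfide to an alkene would be about -45 kcal/mol in place of -34.8 kcal/mol. At ωB97M-V/def2-TZVP the median reaction energy for the sulfoxide syn elimination would be about +10 kcal/mol in place of +1.1 kcal/mol.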